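`CC(C)[CH:3](N)[C:1](N)=O.[OH2:4]`

A ring of four atoms, C1, C3, H4 and O4, is where the bonds change at the saddle point of this reaction: `CC(C)[CH:3](N)[C:1](N)=O.[OH2:4]>>N[C:1](=O)[OH:4].CC(C)[CH2:3]N`.

What can be read from the structures alone? In `CC(C)[CH:3](N)[C:1](N)=O`, C3 carries the amino group and the isopropyl group and is bonded to C1, the carbon of the amide group. The water `[OH2:4]` brings O4 and H4. C3-C1 breaks and H4-O4 breaks; C1-O4 forms and C3-H4 forms, in the same step. C1 ends in `N[C:1](=O)[OH:4]`, with its own oxygen, its amino group and O4, and C3 ends in `CC(C)CN`, now bearing the former H4.

Where does the geometry of this saddle point come from? The saddle point and the minima on both sides were optimised at B3LYP-D3(BJ)/def2-SVP, and B3LYP/def2-SVP and M06-2X/def2-TZVP are single points on those geometries. That leaves several questions open. How high is the barrier at each level? What does the dispersion term do to it? What does the change to M06-2X/def2-TZVP do to it? And what becomes of the reaction energy? Each of these needs a number, and each number needs its convention. The level is B3LYP-D3(BJ)/def2-SVP in the gas phase and the energies are given in electronic energy, unless something else is named; a barrier is counted from the separated molecules.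

The shifts come before the barriers, counted from the geometry's own level. Take the dispersion term at the start: B3LYP/def2-SVP is the level that lacks it. At B3LYP-D3(BJ)/def2-SVP, in electronic energy, the D3(BJ) dispersion term lowers the barrier, counted from the separated molecules, by 3.0 kcal/mol. Now for M06-2X/def2-TZVP, which carries a different functional and a different basis set. What does going there do to the barrier? In electronic energy in the gas phase, the change from B3LYP-D3(BJ)/def2-SVP to M06-2X/def2-TZVP//B3LYP-D3(BJ)/def2-SVP raises the barrier, counted from the separated molecules, by 10.9 kcal/mol.

A shift still leaves open the barrier itself, and a careful reader wants that number too, in the same order of levels. With the saddle point and the minima on both sides kept as optimised at B3LYP-D3(BJ)/def2-SVP, the barrier in electronic energy above the separated molecules in the gas phase comes to 70.0 kcal/mol at B3LYP-D3(BJ)/def2-SVP, 73.0 kcal/mol at B3LYP/def2-SVP and 80.9 kcal/mol at M06-2X/def2-TZVP.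

What remains is the balance between the two sides, a question about the relaxed molecules alone. How much energy does the step release at each level? The calculation arrives at a -7.8 kcal/mol reaction energy in electronic energy between the separate, relaxed molecules of the two sides at B3LYP-D3(BJ)/def2-SVP in the gas phase. Next comes a -11.7 kcal/mol reaction energy in electronic energy between the separate, relaxed molecules of the two sides at B3LYP/def2-SVP//B3LYP-D3(BJ)/def2-SVP in the gas phase. The remaining level brings a -5.1 kcal/mol reaction energy in electronic energy between the separate, relaxed molecules of the two sides at M06-2X/def2-TZVP//B3LYP-D3(BJ)/def2-SVP in the gas phase.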